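The forecaster looked at `CO/[CH:2]=[CH:8]\[CH:9]=[CH2:4].CCOC(=O)[C:3]#[CH:7]>>CCOC(=O)[C:3]1=[CH:7][C@H:2](OC)[CH:8]=[CH:9][CH2:4]1` and thought that the methoxy group would push electrons into the diene and that the ester group would pull them out of the alkyne. The forecaster reasoned that such a donor and acceptor pairing should keep the barrier moderate.

Would the orientation drawn here be the natural one? The forecaster argued that it would be the less natural of the two. The methoxy group should send density mainly to C4, and the ester group should draw it mainly from C7. The forecaster reasoned that the drawn pairing of C4 with C3 and of C2 with C7 would leave the most nucleophilic and most electrophilic sites unmatched. The forecaster concluded that this mismatch would cost some energy and would put the barrier somewhat above that of a well-matched pair.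

What would the transition state look like? The forecaster expected the two forming bonds to be unequal. The forecaster reasoned that the unsubstituted and more electron-rich end at C4 should bond more readily than C2 with its methoxy group. It concluded that C4-C3 would be the shorter bond at the saddle point and that C2-C7 would be the longer one. The forecaster expected the saddle point to be early, since the ring-forming step should release energy.

What kind of step is this?

The step drawn here, read from left to right, is a Diels-Alder reaction with an alkyne as the dienophile.

Turning an acyl group about its bond to the alkyne carbon can give more than one saddle point, and only one of them is given here, so its barrier is not shown to be the lowest; in a check of twelve reactions of ester and ketone alkynes (b3lyp-d3bj with def2-svp, three starts each, one group turned) two or three were found, the next about as high as the lowest on ten.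

Which bonds change? Partner A is `[CH2:4]=[CH:9]/[CH:8]=[CH:2]\OC`, which bears C2, C4, C8 and C9, and partner B is `[CH:7]#[C:3]C(=O)OCC`, which bears C3 and C7. Two bonds form, C4-C3 and C2-C7, and a six-membered ring closes. C9-C8 rises to a double bond, C4-C9 and C8-C2 drop to single bonds, and the triple bond C3-C7 stays in the ring as a double bond. The methoxy group ends up on C2 and the ester group on C3.

Is there an intermediate on the way? The path runs in one stage, and its saddle point has a single imaginary frequency of 470i cm-1.

How high is that saddle point? The level is ωB97X-D/def2-SVP//B3LYP-D3(BJ)/def2-SVP in the gas phase, the energies are given in electronic energy and a barrier is counted from the separated molecules, unless something else is named. The calculation places the climb at a barrier of 15.0 kcal/mol at B3LYP-D3(BJ)/def2-SVP in the gas phase, in electronic energy, above the separated molecules. Next comes a barrier of 19.5 kcal/mol at ωB97X-D/def2-SVP//B3LYP-D3(BJ)/def2-SVP in the gas phase, in electronic energy, above the separated molecules. The blind forecast of 21.0 kcal/mol for the barrier in electronic energy above the separated molecules at ωB97X-D/def2-SVP//B3LYP-D3(BJ)/def2-SVP in the gas phase was 1.5 kcal/mol too high, which counts as a hit.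

What lies at the end of the path? The ring closes with a reaction energy of -72.7 kcal/mol at ωB97X-D/def2-SVP//B3LYP-D3(BJ)/def2-SVP in the gas phase, in electronic energy, between the separate, relaxed molecules of the two sides.

What is the climb made of? The 18.9 kcal/mol of electronic energy to distort partner A, the 12.9 kcal/mol of electronic energy to distort partner B and the electronic interaction energy of -16.8 kcal/mol between them add up to the barrier of 15.0 kcal/mol in electronic energy above the separated molecules at B3LYP-D3(BJ)/def2-SVP in the gas phase. Between the two molecules, the electronic distortion energy of partner B at B3LYP-D3(BJ)/def2-SVP in the gas phase, 12.9 kcal/mol, is smaller than that of partner A, 18.9 kcal/mol.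

Which pair of frontier orbitals lies closer? Partner A has the HOMO of partner A at -5.6 eV at B3LYP-D3(BJ)/def2-SVP, and partner B has the LUMO of partner B at -1.4 eV at B3LYP-D3(BJ)/def2-SVP. The gap from the HOMO of partner A to the LUMO of partner B at B3LYP-D3(BJ)/def2-SVP, 4.2 eV, is smaller than the gap from the HOMO of partner B to the LUMO of partner A at B3LYP-D3(BJ)/def2-SVP, 7.2 eV.

Which way does charge move between the partners? By bond order is meant the Wiberg bond order in the IAO basis, by charge the IAO charge, at B3LYP-D3(BJ)/def2-SVP. On this count, partner A has given up 0.16 e of charge at the transition state, and partner B has taken up 0.16 e of charge at the transition state.

How long are the forming bonds at the saddle point? The optimised structure has C4-C3 measuring 2.38 Å at the transition state. The forecast of 2.18 Å for C4-C3 was 0.20 Å too short. The second new bond appears as C2-C7 measuring 2.17 Å. The forecast of 2.38 Å for C2-C7 was 0.21 Å too long.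

How far have the bonds come? The saddle point carries C4-C3 with a bond order of 0.26 and C2-C7 with a bond order of 0.35. Around the ring stand C9-C8 with a bond order of 1.37, C8-C2 with a bond order of 1.40 and C4-C9 with a bond order of 1.56. The two forming bonds have made 30% of their change in bond order on average. The blind forecast that the transition state would be early holds: the saddle point is early. With the geometries unchanged, a better level, ωB97M-V/def2-TZVP, gives this step a barrier of 21.2 kcal/mol and a reaction energy of -66.1 kcal/mol.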